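`CO[c:1]1[cH:8][cH:2]oc(=O)[cH:4]1.C[C:6]#[C:3]Br`

One group is swapped on the alkyne: the bromine on C3 of `CC#CBr` is replaced by the trifluoromethyl group of `CC#CC(F)(F)F`. The other partner, the cyclic ester `COc1ccoc(=O)c1`, stays as it is. The bromo reaction as drawn is `CO[c:1]1[cH:8][cH:2]oc(=O)[cH:4]1.C[C:6]#[C:3]Br>>CO[C:1]1=[CH:8][C@H:2]2OC(=O)[C@@H:4]1[C:6](C)=[C:3]2Br`, and the trifluoromethyl reaction, drawn the same way, is `CO[c:1]1[cH:8][cH:2]oc(=O)[cH:4]1.C[C:6]#[C:3]C(F)(F)F>>CO[C:1]1=[CH:8][C@H:2]2OC(=O)[C@@H:4]1[C:6](C)=[C:3]2C(F)(F)F`.

Two bonds form in each reaction. C3 joins C2, the ring carbon attached to the ring oxygen, and C6, the alkyne carbon with the methyl group, joins C4, the ring carbon beside the carbonyl. The changed group therefore sits directly on an atom that gains a new bond. In the drawn product, C6-C3 is a double bond, and C1, the carbon with the methoxy group, is double-bonded to C8.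

Two questions are open for a chemist holding these structures. How high is the barrier with each group? And which of the two new bonds shows the swap at the transition state?

For the energies, energies are given in electronic energy at ωB97M-V/def2-TZVP//B3LYP-D3(BJ)/def2-SVP in the gas phase, unless something else is named, and a barrier is counted from the separated molecules. Going from the trifluoromethyl member to the bromo member raises the barrier in electronic energy above the separated molecules at ωB97M-V/def2-TZVP//B3LYP-D3(BJ)/def2-SVP in the gas phase by 3.5 kcal/mol, from 23.4 kcal/mol to 26.9 kcal/mol.

Now the transition states, with the bromo member taken up to begin with. Its optimised structure has 2.38 Å for C4-C6 and 2.17 Å for C2-C3 at the transition state of the bromo member. The trifluoromethyl member comes to 2.32 Å for C4-C6 and 2.16 Å for C2-C3 at the transition state of the trifluoromethyl member.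

The bond at the carbon carrying the changed group is the place to look at once, along with the progress of both new bonds. Here, by bond order is meant the Wiberg bond order in the IAO basis, at B3LYP-D3(BJ)/def2-SVP. The two members are about the same in the C2-C3 distance, the mean share of their change in bond order that the two forming bonds have made and the synchronicity, all at the transition state. As for the position of the saddle point on the path, the transition state is early in both members.

The step ends in `COC1=C[C@H]2OC(=O)[C@@H]1C(C)=C2Br` for the bromo member and in `COC1=C[C@H]2OC(=O)[C@@H]1C(C)=C2C(F)(F)F` for the trifluoromethyl member. At that end of the path, the reaction energy in electronic energy between the separate, relaxed molecules of the two sides at ωB97M-V/def2-TZVP//B3LYP-D3(BJ)/def2-SVP in the gas phase for the bromo member, -41.8 kcal/mol, is lower than that for the trifluoromethyl member, -39.7 kcal/mol.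

The other new bond comes next, at the methyl end of the alkyne. C4-C6 at the transition state of the bromo member, 2.38 Å, is longer than that bond at the transition state of the trifluoromethyl member, 2.32 Å. Within the bromo structure, C4-C6 at the transition state of the bromo member, 2.38 Å, is longer than C2-C3, 2.17 Å. Within the trifluoromethyl structure, C2-C3 at the transition state of the trifluoromethyl member, 2.16 Å, is shorter than C4-C6, 2.32 Å.

Does the barrier go along with the C4-C6 distance at the transition state in this pair?

In this pair the lower barrier in electronic energy above the separated molecules at ωB97M-V/def2-TZVP//B3LYP-D3(BJ)/def2-SVP in the gas phase goes with the shorter C4-C6 distance at the transition state.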